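`[CH2:7]=[CH:3][CH:5]=[O:4].C1CO[CH:8]=[CH:1]C1>>C1CO[C@H:8]2[CH2:7][CH:3]=[CH:5][O:4][C@H:1]2C1`

`FC(F)(F)[C:5]([CH:3]=[CH2:7])=[O:4].C1CO[CH:8]=[CH:1]C1>>FC(F)(F)[C:5]1=[CH:3][CH2:7][C@H:8]2OCCC[C@H:1]2[O:4]1`

Read from left to right, both reactions drawn here are of one class: each is a hetero-Diels-Alder reaction of a heterodiene with an alkene.

The one change between the two structures lies in the group on C3: a formyl group in the formyl member, a trifluoroacetyl group in the trifluoroacetyl member. C5 carries a hydrogen in the formyl member and a trifluoromethyl group in the trifluoroacetyl member. The heterodiene of the formyl member is propenal, that of the trifluoroacetyl member the corresponding trifluoromethyl vinyl ketone; each offers the four-atom chain C7, C3, C5, O4, with a methylene carbon at C7 and the carbonyl oxygen at O4. The alkene in both members is dihydropyran, a six-membered cyclic enol ether whose double bond joins C8, the carbon attached to the ring oxygen, to C1. In both reactions two new bonds form, C7-C8 and O4-C1, and no connection between atoms is lost. C7-C3, C5-O4 and C8-C1 each drop to a single bond, and C3-C5 rises to a double bond. The changed group stands on C5, an atom that gains no new bond and is directly bonded to O4, one end of the new O4-C1 bond. Each product holds two fused six-membered rings sharing C8-C1, the new ring containing O4 and the C3-C5 double bond; in the trifluoroacetyl member's product the trifluoromethyl group stays on C5.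

Two barriers that lie 1.0 kcal/mol or less apart count as too close to call; the numbers compared are electronic energies in the gas phase; both members' barriers are counted from the separated molecules; each structure is the one optimised at B3LYP-D3(BJ)/def2-SVP, whatever the level of its energy. The formyl member's barrier stands at 22.3 kcal/mol and the trifluoroacetyl member's at 16.4 kcal/mol at B3LYP-D3(BJ)/def2-SVP; between the two lies a gap of 5.9 kcal/mol, the trifluoroacetyl member being the lower. The formyl member comes to a barrier of 29.4 kcal/mol at ωB97M-V/def2-TZVP, the trifluoroacetyl member to one of 23.6 kcal/mol; between the two lies a gap of 5.8 kcal/mol, the trifluoroacetyl member being the lower. Between B3LYP-D3(BJ)/def2-SVP and ωB97M-V/def2-TZVP the two barriers move by +7.1 kcal/mol (the formyl member) and +7.2 kcal/mol (the trifluoroacetyl member); the trifluoroacetyl member's barrier less the formyl member's makes a gap of -5.9 kcal/mol before the change and of -5.8 kcal/mol after, a move of 0.1 kcal/mol. Among 110 counted pairs that 138 reactions of the class form, a barrier's move has a median size of 7.1 kcal/mol, a gap's move one of 0.3 kcal/mol, and eight of ten gaps move by no more than 0.5 kcal/mol; counted over the 65 pairs whose gap is called at B3LYP-D3(BJ)/def2-SVP: the same order at ωB97M-V/def2-TZVP in 60, the other order in none, too close to call in 5; this pair is among those counted. As for a further pair of this class, the gap at B3LYP-D3(BJ)/def2-SVP stands for the gap at ωB97M-V/def2-TZVP, give or take 0.5 kcal/mol in eight cases of ten; the barriers themselves move at least twice as far: 7.1 kcal/mol in the median against 0.3 kcal/mol; the 0.5 kcal/mol comes from the spread of the gaps' moves and holds nothing of the error of either level. With 0.1 kcal/mol, the move of this pair's gap lies within the 0.5 kcal/mol that eight of ten keep; and the order stands: the lower barrier is the trifluoroacetyl member's at B3LYP-D3(BJ)/def2-SVP and at ωB97M-V/def2-TZVP.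

How often such an estimate holds was counted on some computed cases of the class; for further cases it may hold less often.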